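`COB(OC)[C@@H:1]1[O:9][O:6][O:8][C@H:2]1C`

You have two bonds to watch in this step, C1-C2 and O6-O8; here it is as drawn: `COB(OC)[C@@H:1]1[O:9][O:6][O:8][C@H:2]1C>>C[CH:2]=[O:8].COB(OC)/[CH:1]=[O+:9]\[O-:6]`. As drawn, from left to right, this step is a cycloreversion of a primary ozonide to a carbonyl oxide and a carbonyl compound. What is the reactant? `COB(OC)[C@@H:1]1[O:9][O:6][O:8][C@H:2]1C` is a five-membered ring of two carbons and three oxygens. Read it by its labels: C1 is bonded to O9, O9 to O6, O6 to O8, O8 to C2, and C2 back to C1. What sits on the two ring carbons? C1 carries a hydrogen and a boron atom, and that boron bears two methoxy groups; C2 carries a hydrogen and a methyl group. Now turn to the product side, where you find two separate molecules. C1-C2 breaks, and O6-O8 breaks. Which bonds change to double bonds? C1-O9 rises to a double bond, and O8-C2 rises to a double bond. The carbonyl compound `C[CH:2]=[O:8]` holds C2, O8 and the methyl group. The carbonyl oxide `COB(/[CH:1]=[O+:9]\[O-:6])OC` holds C1, O9 and O6, along with the boron and its two methoxy groups. Where do the formal charges stand? O9 bears the plus charge and O6 the minus charge, with O9 between C1 and O6.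

The geometries come from B3LYP-D3(BJ)/def2-SVP and stay the same at both levels; by reaction energy is meant the difference between the separate, relaxed molecules of the two sides; electronic energies in the gas phase are used throughout. This step's reaction energy is -1.1 kcal/mol at B3LYP-D3(BJ)/def2-SVP and -5.5 kcal/mol at B3LYP-D3(BJ)/def2-TZVP; the shift is -4.4 kcal/mol. Over 31 counted steps of this class, the shift has a median of -5.3 kcal/mol, eight of ten from -6.1 kcal/mol to -4.4 kcal/mol; among those counted, this step lies at the upper end of that span. For a further step in this class, the reaction energy at B3LYP-D3(BJ)/def2-TZVP is estimated as the one at B3LYP-D3(BJ)/def2-SVP less 5.3 kcal/mol, usually to within 0.9 kcal/mol, that span's farthest reach from its median; such a margin covers the move from one level to the other and says nothing of the error left at the second. On this step: -1.1 kcal/mol less 5.3 kcal/mol gives -6.4 kcal/mol; at B3LYP-D3(BJ)/def2-TZVP the calculation gives -5.5 kcal/mol; 0.9 kcal/mol apart, inside the margin.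

How often such an estimate holds was counted on some computed cases of the class; for further cases it may hold less often.

This step's reaction energy is better taken from ωB97M-V/def2-TZVP, which on the same geometries gives +2.8 kcal/mol. Whether the step is uphill or downhill therefore depends on the level.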